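The forecaster had the two drawn structures, the list of bonds that change, and the method to be used. It had no energy, no distance and no geometry from the calculation itself.

The starting material is `C/[CH:4]=[CH:2]\[C:3]#[C:5][NH2:9]`, an open chain in which a methyl-bearing alkene carbon, C4, is joined through C2 to an alkyne carbon, C3. The other alkyne carbon, C5, carries the amino nitrogen N9. In the product `C[CH:4]1[CH:2]=[C:3]1[C-:5]=[NH2+:9]` a new bond C4-C3 closes a ring of three atoms: C4, C2 and C3. Outside the ring, C5 is drawn with a negative charge and N9 with a positive one. The labelled reaction is `C/[CH:4]=[CH:2]\[C:3]#[C:5][NH2:9]>>C[CH:4]1[C:3]([C-:5]=[NH2+:9])=[CH:2]1`.

From these drawings the forecaster reasoned that the product should lie high above the reactant. It argued that a three-membered ring with a double bond in it would be costly to build. It also held that C5 would have to give up its triple bond and become a carbene-like carbon. The forecaster thought the nitrogen lone pair would help that carbon, but that the help would not cover the cost. The forecaster mistakenly judged that the cis alkene would already hold C4 and C3 on the same side (it is the methyl group that lies cis to C3), and inferred from this that only bending would be needed and no rotation. The forecaster concluded that the reverse ring opening should be easy, so that the transition state would look like the product. On the same line of thought the forecaster expected the ring to be almost closed at the saddle point. For the height of the climb the forecaster assumed the price of one broken pi bond plus the making of the ring and of the carbene-like carbon.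

Now to the geometry that the calculation finds. The saddle point has a single imaginary frequency of 563i cm-1, and the reacting atoms form the ring of three. The calculation gives C4-C3 measuring 1.83 Å at the transition state, to be set beside C4-C3 measuring 1.54 Å at the product end of the path. A word on terms comes next: by bond order is meant the Wiberg bond order in the IAO basis, by charge the IAO charge, at B3LYP-D3(BJ)/def2-SVP. The new bond shows a bond order of 0.54 for C4-C3 at the transition state, and C4-C3 has covered 62% of the way to its product bond order. The old alkene bond stands at a bond order of 1.24 for C2-C4, and its neighbour in the ring at a bond order of 1.52 for C2-C3. Outside the ring the calculation gives a bond order of 1.72 for C5-C3 and a bond order of 1.44 for N9-C5. As for the course of events, along the path the bonds change in one stage.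

The two carbons that join can also be followed by their charges. C4 carries -0.13 e on C4 at the reactant end of the path and -0.06 e on C4 at the transition state. For its partner the calculation gives -0.12 e on C3 at the reactant end of the path and -0.05 e on C3 at the transition state.

Then the energies, with their convention stated once: barriers are counted from the minimum at the reactant end of the path; unless something else is named they are given in electronic energy, in the gas phase, at ωB97M-V/def2-TZVP//B3LYP-D3(BJ)/def2-SVP. The calculation gives a 56.2 kcal/mol barrier in electronic energy above the minimum at the reactant end of the path at ωB97M-V/def2-TZVP//B3LYP-D3(BJ)/def2-SVP in the gas phase. The functional can be varied too: on this one geometry the barrier in electronic energy above the minimum at the reactant end of the path in the gas phase comes to 54.3 kcal/mol at B3LYP-D3(BJ)/def2-SVP, 57.8 kcal/mol at M06-2X/def2-TZVP and 56.2 kcal/mol at ωB97M-V/def2-TZVP. For the whole step the calculation gives a reaction energy of 42.6 kcal/mol in electronic energy between the minima at the two ends of the path at ωB97M-V/def2-TZVP//B3LYP-D3(BJ)/def2-SVP in the gas phase.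

That leaves the three guesses, one at a time. On the look of the saddle point: the blind forecast that the transition state would be late holds: the saddle point is late. On the new bond: the blind forecast of 1.92 Å for C4-C3 at the transition state came out 0.09 Å too long, which counts as a hit. On the height of the climb: the blind forecast of 55.0 kcal/mol for the barrier in electronic energy above the minimum at the reactant end of the path at ωB97M-V/def2-TZVP//B3LYP-D3(BJ)/def2-SVP in the gas phase came out 1.2 kcal/mol too low, which counts as a hit.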